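Here is the reaction as drawn, so read it with me: `c12[n:6]ncc(c2cccc1)Nc1cc(ccc1)Br.C(=C)[CH2:2][Br:5]>>c1cc(Nc2c3ccccc3[n+:6]([CH2:2]C=C)nc2)cc(c1)Br.[Br-:5]`. What sits on the reacting atoms? N6 is a ring nitrogen, bonded to a second ring nitrogen and to a carbon of the fused benzene ring. C2 is a methylene carbon that carries Br5 and a vinyl group. Across the ring from N6 stands an amine nitrogen, which links that ring to a bromophenyl group. The step is a halide displacement at carbon by the ring nitrogen of a pyridine-type ring. Which bonds change? N6-C2 forms and C2-Br5 breaks. In the product, N6 bears the allyl group and a positive formal charge, and Br5 stands as bromide.

How high is the barrier, then? And with one saddle point, which number do you quote? One note before any energy: the measure is gas-phase electronic energy, from the separated molecules, save where noted. The energies and structures were obtained with OrbMol v2, which is a neural network potential. Take the bare count, and the step has a 26.0 kcal/mol barrier, in electronic energy, above the separated molecules. The barrier is that of a single starting conformer.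

What changes with the kind of energy? The treatment of low modes after Grimme places the entropy of each vibration between that of a harmonic oscillator and that of a free rotor, nearer the rotor the softer the vibration, while zero-point energy and enthalpy stay harmonic. In free energy (Grimme's treatment of low modes, 1 atm and 298 K), the barrier from the isolated molecules is 14.0 kcal/mol above its value in electronic energy. You now have a 40.0 kcal/mol barrier, in free energy, above the separate molecules.

And where does the count begin? Two partners offer you two zeros. Counting from the two partners' complex instead of the separate molecules puts 7.2 kcal/mol on the electronic barrier. For this step you can write down a 33.2 kcal/mol barrier, in electronic energy, above the partners' complex. With free energy on the same footing, you have a 34.3 kcal/mol barrier, in free energy, above the complex of both partners. The potential imitates ωB97M-V with def2-TZVPD.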